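`CC(=O)[CH:7]=[N+:2]=[N-:9].CC/[CH:8]=[CH:5]/C=O`

Five atoms carry every change in this step: C7, N2 and N9 of `CC(=O)[CH:7]=[N+:2]=[N-:9]`, and C8 and C5 of `CC/[CH:8]=[CH:5]/C=O`. At the saddle point these reacting atoms form a ring of five. What do the drawn structures demand? C7-C8 forms and N9-C5 forms, two new bonds in the same step. C7-N2 drops to a single bond. C8-C5 drops to a single bond. The outcome is `CC[C@H:8]1[C@H:7](C(C)=O)[N:2]=[N:9][C@@H:5]1C=O`, where the acetyl group stays on C7, the ethyl group on C8 and the aldehyde group on C5.

So much can be read from the drawings. What has to be known next is how high the saddle point lies, and a sceptic asks at once under which convention the height is counted. Here energies are given in electronic energy at B3LYP-D3(BJ)/def2-SVP in the gas phase, unless something else is named, and a barrier is counted from the separated molecules. The saddle point and the minima on both sides were optimised at B3LYP-D3(BJ)/def2-SVP; every other level is a single point on those geometries.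

How high is the barrier at the geometry's own level? The calculation finds a barrier in electronic energy above the separated molecules at B3LYP-D3(BJ)/def2-SVP in the gas phase that comes to 9.0 kcal/mol. What does the other basis set with this same method say? It returns a barrier in electronic energy above the separated molecules at B3LYP-D3(BJ)/def2-TZVP//B3LYP-D3(BJ)/def2-SVP in the gas phase that comes to 13.6 kcal/mol. And the two remaining levels? One yields a barrier in electronic energy above the separated molecules at M06-2X/6-311+G(d,p)//B3LYP-D3(BJ)/def2-SVP in the gas phase that comes to 12.6 kcal/mol. The other has a barrier in electronic energy above the separated molecules at M06-2X/def2-TZVP//B3LYP-D3(BJ)/def2-SVP in the gas phase that comes to 15.7 kcal/mol.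

What is the energy balance between the two sides? At the geometry's own level the step shows a -21.2 kcal/mol reaction energy in electronic energy between the separate, relaxed molecules of the two sides at B3LYP-D3(BJ)/def2-SVP in the gas phase. Next comes a -14.8 kcal/mol reaction energy in electronic energy between the separate, relaxed molecules of the two sides at B3LYP-D3(BJ)/def2-TZVP//B3LYP-D3(BJ)/def2-SVP in the gas phase. Then the third level brings a -26.2 kcal/mol reaction energy in electronic energy between the separate, relaxed molecules of the two sides at M06-2X/6-311+G(d,p)//B3LYP-D3(BJ)/def2-SVP in the gas phase. The fourth supplies a -22.8 kcal/mol reaction energy in electronic energy between the separate, relaxed molecules of the two sides at M06-2X/def2-TZVP//B3LYP-D3(BJ)/def2-SVP in the gas phase.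

A reader who quotes one barrier for this saddle point needs to know how many kilocalories separate it from the value of the geometry's own level. The shifts come in the same order of levels. Set against B3LYP-D3(BJ)/def2-SVP, B3LYP-D3(BJ)/def2-TZVP//B3LYP-D3(BJ)/def2-SVP raises the barrier, counted from the separated molecules, by 4.6 kcal/mol, both in electronic energy in the gas phase. Set against B3LYP-D3(BJ)/def2-SVP, M06-2X/6-311+G(d,p)//B3LYP-D3(BJ)/def2-SVP raises the barrier, counted from the separated molecules, by 3.6 kcal/mol, both in electronic energy in the gas phase. Set against B3LYP-D3(BJ)/def2-SVP, M06-2X/def2-TZVP//B3LYP-D3(BJ)/def2-SVP raises the barrier, counted from the separated molecules, by 6.7 kcal/mol, both in electronic energy in the gas phase.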